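Look at the drawn reaction and read it from left to right: `Cc1c(n(c([nH]c1=O)=O)COCCO)[C:8]#[CH:4].C1CCCC(C1)[N:2]=[N+:5]=[N-:1]>>c1(C)c([nH]c(n(COCCO)c1-[c:8]1[cH:4][n:2]([n:5][n:1]1)C1CCCCC1)=O)=O`. On the left you have two molecules. The substrate is a six-membered ring with two carbonyl groups and two ring nitrogens. One ring nitrogen bears a hydrogen, and the other bears an ether side chain that ends in a hydroxyl group. The ring carbon next to that side-chain nitrogen bears the alkyne, and the ring carbon beside it bears a methyl group. Which atoms of the alkyne matter? C8 is the alkyne carbon bonded to the ring, and C4 is the terminal one, with its hydrogen. A triple bond joins C4 and C8. The cyclohexyl azide offers a chain of three nitrogens: N2 is bonded to the cyclohexane ring, N5 in the middle bears the formal plus charge, and N1 at the end bears the formal minus charge. On the right the two molecules have become one, with a new five-membered ring of two carbons and three nitrogens. Which bonds must form? C4-N2 forms, and C8-N1 forms.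

This is a cycloaddition of an azide to a terminal alkyne that gives the 1,4-triazole.

What would you make of this from the drawing? The forecaster was shown the structures, the changing bonds, the method and what was asked, but no number. The forecaster reasoned that the azide would have to bend and the alkyne would have to distort before much bonding was gained. It argued that the electron-poor uracil ring should make the alkyne modestly more reactive toward the azide. The ring methyl group and the side chain should limit that benefit. The cyclohexyl group should add some cost near C4. And the geometry? The forecaster expected the end nitrogen to lie closer to its carbon than the substituted nitrogen, because the end nitrogen would be less hindered. It reasoned that this asymmetry should be reduced here, with C4 attracting N2. The forecaster concluded that C8-N1 would be somewhat shorter than C4-N2 in the transition state.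

OrbMol v2 (a neural network potential) gave coordinates and energies. The potential aims to copy ωB97M-V with def2-TZVPD. A small network trained on similar steps at the potential's target DFT level corrected geometries and energies alike.

Barriers are counted from the isolated molecules, in gas-phase electronic energy.

How high is the barrier, then? The calculation gives a 15.3 kcal/mol barrier. The blind guess of 18.0 kcal/mol for the barrier lay 2.7 kcal/mol too high. A single initial conformer stands behind the barrier.

What do you find on the product side? The new bonds stand at a C4-N2 distance of 1.35 Å at the product end and a C8-N1 distance of 1.36 Å at the path's product end. For the whole step you have a reaction energy of -73.8 kcal/mol between the separated, relaxed molecules of both sides.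

Now to the saddle point itself. GFN2-xTB supplied charges and Wiberg bond orders. What does the alkyne look like there? You read a C4-C8 bond order of 2.51 in the transition structure. The azide chain shows an N2-N5 bond order of 1.45 and an N5-N1 bond order of 2.13. Between the two partners stand a C4-N2 bond order of 0.31 and a C8-N1 bond order of 0.22.

Which of the forming bonds is the shorter one at the saddle point? C4-N2 in the transition structure, 2.04 Å, is shorter than C8-N1, 2.24 Å. Take the two in turn. The blind forecast of 2.17 Å for C4-N2 in the transition state came out 0.13 Å too long. The guess of 2.07 Å for C8-N1 lay 0.17 Å too short.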